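Let us put the step on the board and read it slowly: `c1c(-c2ccccc2)nnc(c1C)NCC[N:5]1CCC(O)CC1.C[CH2:2][Br:1]>>Cc1cc(-c2ccccc2)nnc1NCC[N@+:5]1([CH2:2]C)CC[C@@H](O)CC1.[Br-:1]`.

On seeing these structures, the forecaster reasoned that two neutral partners give a cation and a bromide anion. It reasoned that charge should separate as N5 attacks C2 from the back. The forecaster concluded that the transition state should be late. It expected the bromine to carry much of a negative charge there. The forecaster thought that the substituents on N5 would add to the cost. It also expected the methyl group on C2 to add to the cost. It reasoned that the amino hydrogen of the side chain might offer the departing bromide some electrostatic help. The forecaster argued that a linear attack would limit that reach, so it expected only a small reduction. The forecaster assumed a small free-energy penalty on top. The forecaster judged the barrier from these items, and it pictured C2-Br1 stretched and N5-C2 fairly short at the saddle point.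

Now the drawing itself. What happens here is a substitution of halide by a tertiary amine. N5 bears two ring carbons of a six-membered ring and an ethylene chain, and C2 bears a methyl group and Br1. In this step N5-C2 forms and C2-Br1 breaks. In the product N5 bears four carbons and a formal positive charge, and Br1 stands alone as bromide.

We want an energy now. OrbMol v2 (a neural network potential) provided energies and coordinates. Numbers mean gas-phase free energy (low modes after Grimme, 1 atm and 298 K), counted from the complex of both partners, where nothing else is named. For this step we have a barrier that comes to 28.6 kcal/mol. The blind forecast of 26.0 kcal/mol for the barrier lay 2.6 kcal/mol too low. The barrier rests on a single initial conformer.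

Next we ask how the two partners look at the transition state. GFN2-xTB provided the Wiberg bond orders and the charges. We write on the board a bond order of 0.33 for N5-C2 in the transition state and a bond order of 0.55 for C2-Br1. By these bond orders, the transition state lies earlier than the forecaster's guess of "late". Turning to the charge, the substrate has given up charge at the transition state, and the bromoethane has taken up charge at the saddle point.

Then the lengths, bond by bond. The breaking bond comes up on the board as C2-Br1 at 1.96 Å at the reactant end. Beside it we write C2-Br1 at 2.49 Å at the saddle. The guess of 2.50 Å for C2-Br1 ended up 0.01 Å too long. For the bond that forms, we write N5-C2 at 1.51 Å at the path's product end. Next to that goes N5-C2 at 2.03 Å in the transition structure. The guess of 2.05 Å for N5-C2 came out 0.02 Å too long. The potential stands in for ωB97M-V in def2-TZVPD.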